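In `[CH2:5]=[NH+:1][CH2-:4].COC[CH:7]=[CH2:3]>>COC[C@@H:7]1[CH2:4][NH:1][CH2:5][CH2:3]1`, the one substituent on a reacting carbon is the methoxymethyl group on C7 of the alkene `[CH2:3]=[CH:7]COC`; the other alkene carbon, C3, is a methylene end, and in the ylide `[CH2:5]=[NH+:1][CH2-:4]` the nitrogen N1 carries one hydrogen and stands between two methylene carbons, C5 and C4. The step drawn here, read from left to right, is a 1,3-dipolar cycloaddition of an azomethine ylide to an alkene.

As drawn, the ylide has a double bond between C5 and N1, with the positive charge on N1, and a single bond from N1 to C4, which bears the negative charge. The alkene has its double bond between C7 and C3. The product `COC[C@H:7]1[CH2:3][CH2:5][NH:1][CH2:4]1` is a saturated five-membered ring of four carbons and one nitrogen. C5-C3 forms, joining one ylide carbon to the methylene end of the alkene, and C4-C7 forms, joining the other ylide carbon to the substituted alkene carbon. C5-N1 drops to a single bond, and C3-C7 drops to a single bond. The formal charges on N1 and C4 are gone in the product. C7 is a stereocentre there, with one configuration drawn.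

By reaction energy is meant the difference between the separate, relaxed molecules of the two sides; both levels are run on one set of geometries, from B3LYP-D3(BJ)/def2-SVP; all energies are electronic energies in the gas phase. The reaction energy of this step is -67.2 kcal/mol at B3LYP-D3(BJ)/def2-SVP, -73.9 kcal/mol at ωB97M-V/def2-TZVP; the shift is -6.7 kcal/mol. In this class, with 449 steps counted, the shift has its median at -6.9 kcal/mol; -8.5 kcal/mol to -5.0 kcal/mol holds eight of ten; this step, one of those counted, lies inside that span. As to a further step of the class, its reaction energy at B3LYP-D3(BJ)/def2-SVP less 6.9 kcal/mol stands for the one at ωB97M-V/def2-TZVP, allowing 1.9 kcal/mol (how far the span above reaches from its median); such a margin covers the move from one level to the other and says nothing of the error left at the second. Worked on this step, -67.2 kcal/mol less 6.9 kcal/mol makes -74.1 kcal/mol, against -73.9 kcal/mol at ωB97M-V/def2-TZVP; 0.2 kcal/mol apart, inside the margin.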